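How high is the barrier for moving boron along this chain, and how close can someone get from the drawing alone?

Start with what the forecaster had in front of it: the structures, the bonds that change, the level and the medium, and no number of the calculation. The step as drawn is `CO[B:1](OC)[CH2:8]/[CH:5]=[CH:7]/c1cccc(C#N)c1>>CO[B:1](OC)[C@@H:7](c1cccc(C#N)c1)[CH:5]=[CH2:8]`. The step drawn here, read from left to right, is a 1,3-borotropic shift of an allylboron compound.

Read the drawing atom by atom. Boron B1 carries two methoxy groups and starts on the methylene end C8. C8 is joined to C5, and C5 is joined by a double bond to C7, which bears the aryl ring with its cyano group in the meta position. Across the arrow, B1-C7 forms and B1-C8 breaks, while C8-C5 rises to a double bond and C5-C7 drops to a single bond.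

The forecaster pictured a bridged arrangement with boron partly bonded to C8 and C7 at once. It reasoned that the oxygen lone pairs of the methoxy groups would feed the empty p orbital on boron. Boron would then be a weaker acceptor, and the bridged transition state should cost correspondingly more. The forecaster expected the barrier to go up for that reason. It thought the aryl ring on C7 would trim the barrier slightly. The forecaster reasoned that the conjugation between the ring and the double bond would be lost on the way to the product. That loss should make the forming B1-C7 bond the shorter of the two distances. It concluded that the transition state would be central, with boron bridging both carbons nearly symmetrically.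

Turning to the calculation, unless something else is named, an energy here is an electronic energy at ωB97M-V/def2-TZVP on geometries from B3LYP-D3(BJ)/def2-SVP in the gas phase, and a barrier is counted from the minimum at the reactant end of the path. For the medium, going from the gas phase to the SMD (solvation model based on density) continuum model of acetonitrile at B3LYP-D3(BJ)/def2-SVP, in electronic energy, moves the barrier, counted from the reactant at its lowest located minimum, by 0.1 kcal/mol, which counts as about the same. Now the height of the climb itself: the barrier in electronic energy above the minimum at the reactant end of the path in the gas phase, always with the saddle point and the minima on both sides as optimised at B3LYP-D3(BJ)/def2-SVP, comes to 39.8 kcal/mol at B3LYP-D3(BJ)/def2-SVP, 36.3 kcal/mol at M06-2X/6-311+G(d,p), 35.5 kcal/mol at M06-2X/6-31G(d), 39.0 kcal/mol at ωB97X-D/6-311+G(d,p) and 38.4 kcal/mol at ωB97M-V/def2-TZVP. The blind forecast of 33.0 kcal/mol for the barrier in electronic energy above the minimum at the reactant end of the path at ωB97M-V/def2-TZVP//B3LYP-D3(BJ)/def2-SVP in the gas phase lies 5.4 kcal/mol under the calculated value. The step as a whole carries an 8.9 kcal/mol reaction energy in electronic energy between the minima at the two ends of the path at ωB97M-V/def2-TZVP//B3LYP-D3(BJ)/def2-SVP in the gas phase.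

Next come the distances around boron. The forming bond has as its target B1-C7 at 1.60 Å at the product end of the path. The optimised saddle point has B1-C7 at 1.86 Å at the transition state. The forecast of 2.12 Å for B1-C7 is 0.26 Å longer than the calculated value. The breaking bond begins as B1-C8 at 1.59 Å at the reactant end of the path. In the saddle point the calculation has B1-C8 at 1.91 Å at the transition state. The forecast of 2.24 Å for B1-C8 is 0.33 Å longer than the calculated value. Side by side, B1-C8 at the transition state, 1.91 Å, is longer than B1-C7, 1.86 Å.

What remains is the look of the saddle point. For the bonding, by bond order is meant the Wiberg bond order in the IAO basis, by charge the IAO charge, at B3LYP-D3(BJ)/def2-SVP. Boron is held by B1-C7 with a bond order of 0.48 at the transition state and B1-C8 with a bond order of 0.48. The carbon chain has C8-C5 with a bond order of 1.33 and C5-C7 with a bond order of 1.21. B1-C7 has covered 53% of the way to its product bond order, and B1-C8 has covered 50% of the way to its product bond order. At the transition state, B1-C7 and B1-C8 are about equally far along. The step has a synchronicity of 0.97 at the transition state. The path has a single stage. The blind forecast that the transition state would be central holds: the saddle point is central.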